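At the reactant end of the path stand two partners of opposite charge, the anion `CC[O-:8]` and the cation `CC(C)[CH2:2][S+:9](C)C`. The negative charge of the anion is drawn on O8, which also bears an ethyl group. The positive charge of the cation is drawn on S9, which bears two methyl groups and C2. C2 is a methylene carbon that also bears an isopropyl group. The reaction as drawn is `CC[O-:8].CC(C)[CH2:2][S+:9](C)C>>CC[O:8][CH2:2]C(C)C.C[S:9]C`. The step drawn here, read from left to right, is a bimolecular nucleophilic substitution at an onium salt by an anion.

The case is compact: one bond forms and one breaks, and both sit at C2. O8-C2 forms and C2-S9 breaks. On the right of the arrow the ethyl group stays on O8, the isopropyl group stays on C2, and S9 keeps its two methyl groups. The ether `CC[O:8][CH2:2]C(C)C` and the sulfide `C[S:9]C` on the right are both drawn neutral. Of the carbons in the drawing, C2 alone changes its partner: on the left it is bonded to S9, on the right to O8. What the drawing leaves open is the energy of this exchange and the shape of the path between its two ends.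

To follow the path in numbers, two conventions are needed. Here, barriers are counted from the complex of the two partners; unless something else is named they are given in electronic energy, in a conductor-like polarizable continuum model of acetonitrile, at B3LYP-D3(BJ)/ma-def2-SVP (with p functions on hydrogen); the geometries were optimised in that medium too. Throughout, by bond order is meant the Wiberg bond order in the IAO basis.

What lengths and bond orders do O8-C2 and C2-S9 have near the start of the stretch in which the bonds change, and where does the energy stand there? 4% into the stretch of the path in which the bonds change, the electronic energy at B3LYP-D3(BJ)/ma-def2-SVP (with p functions on hydrogen) in a conductor-like polarizable continuum model of acetonitrile stands at 9.0 kcal/mol above the complex of the two partners; O8-C2 is 2.53 Å long (bond order 0.07), C2-S9 is 1.96 Å long (0.85).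

Where on the path does the transition state lie? The transition state comes at 34% of the stretch of the path in which the bonds change. How high does it stand? The climb comes out as a 14.1 kcal/mol barrier above the complex of the two partners, in electronic energy at B3LYP-D3(BJ)/ma-def2-SVP (with p functions on hydrogen) in a conductor-like polarizable continuum model of acetonitrile. A second treatment of the energy gives a 16.9 kcal/mol barrier above the complex of the two partners, in electronic energy at ωB97M-V/def2-TZVP//B3LYP-D3(BJ)/ma-def2-SVP (with p functions on hydrogen) in a conductor-like polarizable continuum model of acetonitrile. How far have the bond changes come at this transition state? Judged by how far the bond changes have come at the transition state, 34% on average (under 40% early, over 60% late), the transition state is early; the per cent of the stretch says where it lies on the way, which is another measure. The path runs in one stage.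

Which lengths and bond orders do O8-C2 and C2-S9 have at the midpoint of the stretch? 50% into the stretch of the path in which the bonds change, the electronic energy at B3LYP-D3(BJ)/ma-def2-SVP (with p functions on hydrogen) in a conductor-like polarizable continuum model of acetonitrile stands at 11.6 kcal/mol above the complex of the two partners; O8-C2 is 2.06 Å long (bond order 0.46), C2-S9 is 2.39 Å long (0.35). From the point at 50% of that stretch the energy has 48.9 kcal/mol yet to fall to the minimum at the product end of the path. The calculation gives a -37.3 kcal/mol reaction energy between the minima at the two ends of the path, in electronic energy at B3LYP-D3(BJ)/ma-def2-SVP (with p functions on hydrogen) in a conductor-like polarizable continuum model of acetonitrile.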